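`C=[C:5]([C:3](N)=O)[C:9](N)=[O:1]`

Two primary amide groups sit on one alkene carbon: C5 has a double bond to a methylene end and single bonds to the carbonyl carbons C3 and C9. The step as drawn is `C=[C:5]([C:3](N)=O)[C:9](N)=[O:1]>>C=[C:5]=[C:9](N)[O:1][C:3](N)=O`. In this step, as in every member of its class, a carbon-oxygen bond forms, a carbon-carbon bond breaks, a carbon-carbon single bond becomes a double bond and a carbon-oxygen double bond becomes a single bond; the members are steps that start from one molecule, all from two public data sets and recomputed here. Membership goes by the changing bonds and by which of them share an atom, not by what else the molecule bears; the largest member has 10 non-hydrogen atoms. The reactant is one small neutral molecule, and C5 has three carbon neighbours: C3, C9 and the methylene carbon. C3 carries an amino group and an unlabelled carbonyl oxygen. C9 carries an amino group and the carbonyl oxygen O1. The two amide groups are drawn alike, and the labels tell them apart. The C3-O1 bond forms between the carbonyl carbon of one amide group and the carbonyl oxygen of the other. The C3-C5 bond breaks, and C3 is lost from the central carbon. C9-C5 rises to a double bond, and C9-O1 drops to a single bond. At the saddle point, C3, C5, C9 and O1 form a ring of four atoms. Both amino nitrogens lie outside that ring, each one bond from a reacting carbon. The product is an allene and an isomer of the reactant: C5 now has double bonds to the methylene end and to C9. O1 now bridges C9 and C3, and C3 is the carbonyl carbon of a carbamate group. One level throughout, B3LYP-D3(BJ)/def2-SVP, geometries and harmonic frequencies included; 298.15 K, an ideal gas at 1 atm; in this class one molecule passes through the saddle point; each barrier is taken from the minimum at the reactant end of the path. Three terms lead from the electronic barrier to the free energy of activation: zero-point energy, thermal enthalpy, and minus the temperature times the entropy, each as a change. The electronic barrier of this step, 73.8 kcal/mol, becomes 71.6 kcal/mol in free energy: the correction amounts to -2.2 kcal/mol. Counted over 244 of the class's steps, the correction has a median of -1.8 kcal/mol; the middle four fifths reach from -3.2 kcal/mol to -0.4 kcal/mol; the step told here lies inside that range. A margin of 1.4 kcal/mol around the electronic barrier less 1.8 kcal/mol took in at least four in five of these steps: keep it for a further step. The rule's answer for this step is 72.0 kcal/mol, the calculated barrier 71.6 kcal/mol; they part by 0.4 kcal/mol: inside the margin.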